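The bonds to be made and broken stand in the reaction `CC/[N:1]=[C:3](\C)[N:4](COC)[C:6](C)=O>>CC[N:1](/[C:3](C)=[N:4]/COC)[C:6](C)=O`: C6-N1 forms and C6-N4 breaks. The step drawn here, read from left to right, is a 1,3-shift of an acyl group between the two nitrogens of an amidine.

What does the reactant hold at these atoms? N1 carries an ethyl group and is joined to C3 by a double bond. C3 carries a methyl group and has N4 as its other nitrogen neighbour, through a single bond. N4 carries a methoxymethyl group and an acetyl group, and C6 is the carbonyl carbon of that acetyl group, with a methyl group and the oxygen as its other partners.

Which way does each bond change? C6 passes from N4 to N1. N4-C3 rises to a double bond, and C3-N1 drops to a single bond.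

What does the product hold at the same atoms? N1 now has three carbon neighbours: the ethyl carbon, C3 and C6. N4 has two, C3 and the methoxymethyl carbon. Both molecules are neutral, and the two are isomers.

A barrier is counted from the reactant at its lowest located minimum; all barriers rest on electronic energies from B3LYP-D3(BJ)/def2-SVP; the structures are the gas-phase ones throughout, and a solvent model is laid on them in single-point calculations.

The barrier of this step is 31.8 kcal/mol in the gas phase, 29.8 kcal/mol in a conductor-like polarizable continuum model of toluene, a shift of -2.0 kcal/mol with the change of medium.

Taking the 86 counted steps of the class together, this change of medium moves the barrier by -1.1 kcal/mol in the median; -2.0 kcal/mol to -0.4 kcal/mol covers eight of ten steps; this step, itself counted, lies at the lower edge of that span.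

With a further step of the class in view, the barrier in the conductor-like model of toluene is estimated as the one in the gas phase less 1.1 kcal/mol; the margin that goes with the estimate is 0.9 kcal/mol, the span's greatest distance from the median; the margin speaks of the shift alone and leaves open whether the continuum model is right; with 0.9 kcal/mol of margin on 1.1 kcal/mol, eight cases of ten share the sign of the shift, while its size runs from -2.0 kcal/mol to -0.4 kcal/mol.

Worked through for this step, 31.8 kcal/mol less 1.1 kcal/mol equals 30.7 kcal/mol; in the conductor-like model of toluene the calculation finds 29.8 kcal/mol; the two lie 0.9 kcal/mol apart, inside the margin; the barrier in the gas phase, left as it is, lies 2.0 kcal/mol from the value computed in the conductor-like model of toluene.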